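Which bonds have to be made and broken in `CC[S:9]([CH2:1][CH3:5])=[N:6]C(=O)C1OCCO1>>[CH2:5]=[CH2:1].CC[S:9][NH:6]C(=O)C1OCCO1`? As drawn, from left to right, this step is a syn elimination of a sulfilimine over five centres, the nitrogen taking the beta hydrogen, giving an alkene and a sulfenamide. You make one new bond, H5-N6, and you break two, H5-C5 and C1-S9. What do you start from? The reactant `CC[S:9]([CH2:1][CH3:5])=[N:6]C(=O)C1OCCO1` is a single molecule in which the sulfur S9 carries two ethyl groups and a double bond to the nitrogen N6. Which ethyl group takes part? It is the one whose methylene carbon C1 is bonded to S9 and whose methyl carbon C5 holds H5. N6 carries an acyl group. The carbonyl carbon of that group is joined to a five-membered ring with two oxygen atoms in it, at the ring carbon that stands between the two oxygens. What do you end with? Two molecules. One is ethene, `[CH2:5]=[CH2:1]`, built from C1 and C5 and their hydrogens. C5-C1 rises to a double bond. The other is the sulfenamide `CC[S:9][NH:6]C(=O)C1OCCO1`. Where has H5 gone? It is now bonded to N6. The bond between sulfur and nitrogen, drawn double on the left, is drawn single on the right. S9 has lost C1 and is left with one ethyl group. In this class one molecule becomes two; everything here is at B3LYP-D3(BJ)/def2-SVP in the gas phase, the geometries and harmonic frequencies too; a reaction energy here is the product side's energy less the reactant side's, taken between the separate, relaxed molecules of the two sides; each species counts as an ideal gas at 1 atm, 298.15 K; what is called the entropy term is minus the temperature times the change of entropy: plus where entropy is lost, minus where it is gained. For this step the calculation gives a reaction energy of 0.9 kcal/mol in electronic energy and of -12.6 kcal/mol in free energy: its correction is -13.5 kcal/mol. The entropy term alone comes to -11.6 kcal/mol: two molecules move and turn freely where one did, and what was vibration is now free motion; the rest of the correction, -1.9 kcal/mol, is zero-point energy and thermal enthalpy. Class aside, over 8,900 computed steps in which one molecule becomes two, none larger than 27 non-hydrogen atoms, the middle one of the corrections is -15.2 kcal/mol; four in five stay between -17.1 kcal/mol and -13.4 kcal/mol; a step of an unknown class can go by the rule by the count of molecules: take 15.2 kcal/mol off its electronic reaction energy, with a margin of 1.9 kcal/mol. The margin is too narrow for some kinds of splitting, though, which take off about 18 kcal/mol. Narrowed to this class (95 counted steps) the median correction is -13.7 kcal/mol and four in five fall between -15.0 kcal/mol and -13.3 kcal/mol; the step told here stands inside that range. For a further step of the class: take 13.7 kcal/mol off its electronic reaction energy to obtain the one in free energy; margin 1.3 kcal/mol, that range's farthest reach from its median, which covers at least four in five of the counted steps; such a margin covers the correction alone and says nothing of how accurate either reaction energy is. This step by the count of molecules: -14.3 kcal/mol, against -12.6 kcal/mol from the calculation, a gap of 1.7 kcal/mol, inside the count's margin of 1.9 kcal/mol. By the class's rule the estimate is 0.9 kcal/mol less 13.7 kcal/mol, or -12.8 kcal/mol: a gap of 0.2 kcal/mol to the computed -12.6 kcal/mol, inside that rule's margin of 1.3 kcal/mol; the nearer estimate is the class's.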